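Look at the groups on and next to the reacting atoms in `COC(=O)[C:4]1=[C:6](COC(C)=O)[CH2:3][N:1]=[N:2][CH2:9]1>>COC(=O)[C:4]([C:6](COC(C)=O)=[CH2:3])=[CH2:9].[N:1]#[N:2]`: C4 carries a methyl ester group, C6 carries an acetoxymethyl group, and C3 and C9, the carbons bonded to nitrogen, are methylene carbons. The step drawn here, read from left to right, is a retro-Diels-Alder loss of dinitrogen from a 3,6-dihydropyridazine to a diene. What stands on the left? A single molecule, `COC(=O)[C:4]1=[C:6](COC(C)=O)[CH2:3][N:1]=[N:2][CH2:9]1`, with a ring of six atoms: C4 and C6 share the ring's carbon-carbon double bond, N1 and N2 share its nitrogen-nitrogen double bond, and the two methylene carbons link these two pairs. And on the right? Two separate molecules, the open-chain diene `[CH2:3]=[C:6](COC(C)=O)[C:4](=[CH2:9])C(=O)OC` and dinitrogen, `[N:1]#[N:2]`. Which bonds are gone? C3-N1 breaks and C9-N2 breaks, and with these two breaks the ring is open and the nitrogen pair is free of carbon. Which bonds are new? You will find no pair of atoms joined on the right that was unjoined on the left, so look at the bond orders as drawn. C3-C6 rises to a double bond. C4-C9 rises to a double bond. C6-C4 drops to a single bond, and it is now the link at the centre of the diene. N2-N1 becomes a triple bond. Where are the substituents on the diene? The ester group stands on the inner carbon C4, the acetoxymethyl group on the inner carbon C6, and C3 and C9 are its two methylene ends.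

The two reaction energies told here are taken between the separate, relaxed molecules of the two sides, as the product side's energy less the reactant side's; geometries, harmonic frequencies and energies are all computed at B3LYP-D3(BJ)/def2-SVP in the gas phase; in this class one molecule becomes two; 298.15 K, every species an ideal gas at 1 atm. The correction of this step is -14.2 kcal/mol: its reaction energy is -27.9 kcal/mol in electronic energy and -42.1 kcal/mol in free energy. By itself the entropy term is -11.5 kcal/mol: each of the two products has translation and rotation of its own, where the one reactant had a single share; the rest of the correction, -2.7 kcal/mol, is zero-point energy and thermal enthalpy. Whatever the class, over 8,144 computed steps in which one molecule becomes two, the largest with 24 non-hydrogen atoms, the corrections have their median at -15.1 kcal/mol; -17.1 kcal/mol to -13.3 kcal/mol holds four in five; so a step of no known class is estimated by its electronic reaction energy less 15.1 kcal/mol, with 2.0 kcal/mol as the margin. The margin is too narrow for some kinds of splitting, though, which take off about 18 kcal/mol. In this class by itself 345 steps are counted: a median correction of -14.8 kcal/mol, with four in five from -15.4 kcal/mol to -14.1 kcal/mol; this step lies inside that range. To estimate the reaction energy in free energy of a further step of this class, take 14.8 kcal/mol off its electronic reaction energy and allow 0.7 kcal/mol, as far as that range reaches from the median; it is the correction's spread that the margin measures: how accurate the reaction energy is at this level is another matter. Worked on this step, the rule by the count of molecules gives -43.0 kcal/mol; computed: -42.1 kcal/mol; 0.9 kcal/mol apart, inside the count's margin of 2.0 kcal/mol. Worked with the class's median, -27.9 kcal/mol less 14.8 kcal/mol comes to -42.7 kcal/mol, 0.6 kcal/mol from the computed -42.1 kcal/mol, inside the class's margin of 0.7 kcal/mol; the nearer estimate is the class's. With the geometries unchanged, a better level, ωB97M-V/def2-TZVP, gives this step an electronic reaction energy of -34.7 kcal/mol.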